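`C[C-:4]([N+:5](C1CC1)=[CH2:8])[CH:6]=[C:9](C)[CH3:1]`

The bond to be made is H1-C8 and the bond to be broken is H1-C1, in the reaction as drawn: `C[C-:4]([N+:5](C1CC1)=[CH2:8])[CH:6]=[C:9](C)[CH3:1]>>C/[C:4]([N:5](C1CC1)[CH3:8])=[CH:6]/[C:9](C)=[CH2:1]`. The step drawn here, read from left to right, is a [1,6] shift of hydrogen from a methyl group, cis to the dipole on the far carbon of the vinyl group, to the methylene end of a vinyl azomethine ylide, giving an N-methyl-1-aminodiene. The reactant carries a formal negative charge on C4 and a formal positive charge on N5. N5 bears a cyclopropyl group and is double-bonded to C8, a methylene carbon with two hydrogens. C4 bears a methyl group and is bonded to N5 and C6. C6 carries one hydrogen and is double-bonded to C9, which bears a methyl group and the methyl carbon C1, the holder of H1. C1 and C8 stand at the two ends of the chain C1, C9, C6, C4, N5, C8. C1-C9 rises to a double bond and C6-C4 rises to a double bond; C9-C6 drops to a single bond and N5-C8 drops to a single bond. The product bears no formal charge: C8 is now a methyl group on N5, and C1 is a methylene end on C9. Electronic energies in the gas phase, barriers from the reactant at its lowest located minimum; both levels on geometries from B3LYP-D3(BJ)/def2-SVP. This step's barrier is 8.6 kcal/mol at M06-2X/def2-TZVP and 7.7 kcal/mol at ωB97M-V/def2-TZVP: it moves by -0.9 kcal/mol. Computed alike, 127 steps of its class show a median move of -0.6 kcal/mol; eight of ten of those steps lie between -1.2 kcal/mol and 0.0 kcal/mol: this step lies inside that span. The ωB97M-V/def2-TZVP barrier of a next step computed alike is estimated from its M06-2X/def2-TZVP barrier by adding the class's median, and 0.6 kcal/mol is the allowance: for eight of ten or more of the counted steps the allowance was enough. Left as they are, this step's two barriers are 0.9 kcal/mol apart; once the median is added the distance is 0.3 kcal/mol (the sum: 8.0 kcal/mol): within the allowance. This step belongs to the 127 steps counted.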